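`[H]/N=[CH:8]\[C:5](=C)/[CH:4]=[N:1]/N`

C8-N1 has to be made and C5-C8 has to be broken in `[H]/N=[CH:8]\[C:5](=C)/[CH:4]=[N:1]/N>>[H]/N=[CH:8]\[N:1](N)[CH:4]=[C:5]=C`. What is called its class here: steps of two public data sets, computed anew, whose bonds form, break and change in order between the same elements and in the same pattern as this one's.

The reactant is an open chain with no ring, neutral as drawn, built around C5, a carbon with three carbon neighbours and no hydrogen. One neighbour is a terminal methylene carbon, held to C5 by a double bond. The second is C8, which bears one hydrogen and is joined by a double bond to an imine nitrogen with a hydrogen of its own. The third is C4, which also bears one hydrogen and is joined by a double bond to N1. N1 carries an amino group, which makes this arm a hydrazone unit. Walking along the chain from C8 through C5 and C4 to N1 takes in four atoms, and C8 and N1 are its two ends, unbonded in the reactant.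

C5-C8 breaks and C8-N1 forms, which takes the imine carbon C8 off C5 and puts it on N1. In the same step C5-C4 rises to a double bond and C4-N1 drops to a single bond. At the transition state the reacting atoms C8, C5, C4 and N1 form a ring of four atoms. The imine double bond at C8, the amino group on N1 and the methylene double bond at C5 are carried through unchanged, and no hydrogen changes its atom.

The product is again an open chain, and what is new in it is an allene: C4 and the methylene carbon are both double-bonded to C5, which now bears nothing else. N1 now has three single bonds, to its amino nitrogen, to C4 and to C8, which puts the imine unit on nitrogen.

The geometries come from B3LYP-D3(BJ)/def2-SVP; the barriers, electronic energies in the gas phase, count from the minimum at the reactant end of the path. 78.0 kcal/mol at B3LYP/def2-SVP, 78.3 kcal/mol at B3LYP-D3(BJ)/def2-SVP: this step's barrier moves by +0.3 kcal/mol between the two. Its class, 282 steps computed alike, has a median of -0.1 kcal/mol for that change, with eight of ten from -0.8 kcal/mol to +0.5 kcal/mol: this step lies inside that span. A small median move, -0.1 kcal/mol: what counts on a next step of this class computed alike is the allowance, 0.7 kcal/mol around the barrier at B3LYP/def2-SVP with the median added: it held in eight of ten or more of these steps. This step's own sum, 77.9 kcal/mol, misses its barrier at B3LYP-D3(BJ)/def2-SVP by 0.4 kcal/mol: within the allowance; with nothing added the two barriers lie 0.3 kcal/mol apart; this step is itself among the 282 steps counted.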